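How far does the barrier of this step depend on the kind of calculation behind it?

Let us begin with the step as drawn, and with the groups on its reacting atoms: `[CH:3]#[N+:2][NH-:6].CC(C)(C)/[CH:9]=[CH:5]/[N+](=O)[O-]>>CC(C)(C)[C@H:9]1[CH:3]=[N:2][NH:6][C@@H:5]1[N+](=O)[O-]`. The step drawn here, read from left to right, is a 1,3-dipolar cycloaddition of a nitrile imine to an alkene.

One molecule, `[CH:3]#[N+:2][NH-:6]`, is a chain of three heavy atoms. Its carbon end, C3, carries one hydrogen and is joined to N2 by a triple bond. The middle atom, N2, carries the formal positive charge and has no substituent of its own. The other end, N6, carries the formal negative charge and one hydrogen.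

The second molecule, `CC(C)(C)/[CH:9]=[CH:5]/[N+](=O)[O-]`, is an alkene drawn trans. Each of its two carbons has one hydrogen and one group. C9 carries a tert-butyl group, and C5 carries a nitro group. The reacting atoms are therefore the two ends of the chain and the two carbons of the alkene, and the nitro group sits directly on C5.

The labels show which ends pair up: C3 meets C9, and N6 meets C5. Two bonds form, C3-C9 and N6-C5. The carbon-carbon double bond C9-C5 drops to a single bond. C3-N2, a triple bond in the reactant, is drawn as a double bond in the product. The formal charges on N2 and N6 are absent from the product as drawn.

What is new in the product, `CC(C)(C)[C@H:9]1[CH:3]=[N:2][NH:6][C@@H:5]1[N+](=O)[O-]`, is a five-membered ring, in which C9 and C5 are stereocentres, C9 bearing the tert-butyl group and C5 the nitro group, while C3 and N6 each keep their hydrogen.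

Gas phase, electronic energies, barriers from the complex of the two partners; the geometries come from B3LYP-D3(BJ)/def2-SVP. The two molecules first bind to a complex that lies 5.9 kcal/mol below them at M06-2X/def2-TZVP; from the separated molecules the saddle point stands at 5.3 kcal/mol: the barriers here count from the complex, where the climb starts. The barrier of this step: 11.2 kcal/mol at M06-2X/def2-TZVP; 11.0 kcal/mol at ωB97M-V/def2-TZVP; the move, -0.2 kcal/mol. Eight of ten of the 285 steps of its class computed alike show a move between -1.4 kcal/mol and -0.5 kcal/mol, with a median of -1.0 kcal/mol: this step lies over the upper end of that span. For a next step of this class computed alike: add the class's median to the barrier at M06-2X/def2-TZVP and allow for 0.5 kcal/mol: in eight of ten or more of these steps the sum lay that near the barrier at ωB97M-V/def2-TZVP. This step's own sum, 10.2 kcal/mol, misses its barrier at ωB97M-V/def2-TZVP by 0.8 kcal/mol: more than the allowance; taken as it is, the barrier at M06-2X/def2-TZVP misses that at ωB97M-V/def2-TZVP by 0.2 kcal/mol; this step is itself among the 285 steps counted.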